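Two bonds have to form and two have to break in `OC[c:1]1nc[cH:3][n:2][n:5]1.CC(C)(OC(F)(F)F)[C:9]#[CH:7]>>CC(C)(OC(F)(F)F)[c:9]1[cH:3]cn[c:1](CO)[cH:7]1.[N:2]#[N:5]`: C1-C7 and C3-C9 form, while C1-N5 and N2-C3 break. The ring of `OC[c:1]1nc[cH:3][n:2][n:5]1` has six atoms, three of them nitrogen. C1 carries the hydroxymethyl group, C1 is bonded to N5, C3 is bonded to N2, and N2 and N5 are bonded to each other. So the alkyne has to bridge C1 and C3, and the part lost from between them is N2 and N5. In `[CH:7]#[C:9]C(C)(C)OC(F)(F)F`, C7 is the end carbon with its hydrogen, and C9 carries the carbon with two methyl groups and the trifluoromethoxy group. Joining C7 to C1 and C9 to C3 gives the new ring of `CC(C)(OC(F)(F)F)c1ccnc(CO)c1`, with N2 and N5 leaving as `N#N`.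

How high is the climb, where is it counted from, and what happens to the figure when the method or the medium changes?

The step drawn here, read from left to right, is a Diels-Alder reaction of a triazine or pyridazine with an alkyne in which dinitrogen leaves in the same kinetic step. From the saddle point the path followed at this level leads down to the aromatic ring and dinitrogen and passes the bicyclic adduct's geometry without stopping at a minimum.

To put a figure on the climb, one convention comes first: unless something else is named, barriers are counted from the separated molecules and given in electronic energy, in the gas phase, at ωB97M-V/def2-TZVP//B3LYP-D3(BJ)/def2-SVP. The calculation gives a 19.4 kcal/mol barrier above the separated molecules, in electronic energy at ωB97M-V/def2-TZVP//B3LYP-D3(BJ)/def2-SVP in the gas phase.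

Separated molecules are one starting point. The two partners also form a complex, the minimum at the reactant end of the path. Counted from that complex, the same saddle point carries a 27.5 kcal/mol barrier above the complex of the two partners, in electronic energy at ωB97M-V/def2-TZVP//B3LYP-D3(BJ)/def2-SVP in the gas phase. How far apart do these two zeros lie with the method used for the geometries? Counted from the complex of the two partners the barrier in electronic energy at B3LYP-D3(BJ)/def2-SVP in the gas phase is 12.0 kcal/mol higher than counted from the separated molecules. Keep basis-set superposition in mind: with a double-zeta basis, partners that sit close use each other's basis functions, so the complex and the saddle point both come out a few kcal/mol too low relative to the separated molecules.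

Now hold the structures still and change the method. Level after level on the same structures (the saddle point and the minima on both sides, from B3LYP-D3(BJ)/def2-SVP), the barrier in electronic energy above the separated molecules in the gas phase reads 15.0 kcal/mol at B3LYP-D3(BJ)/def2-SVP, 20.1 kcal/mol at B3LYP-D3(BJ)/def2-TZVP, 17.6 kcal/mol at M06-2X/6-311+G(d,p), 16.4 kcal/mol at PBE0-D3(BJ)/def2-TZVP and 19.4 kcal/mol at ωB97M-V/def2-TZVP. Each change can also be read on its own. Going from B3LYP-D3(BJ)/def2-SVP to B3LYP-D3(BJ)/def2-TZVP//B3LYP-D3(BJ)/def2-SVP, in electronic energy in the gas phase, raises the barrier, counted from the separated molecules, by 5.1 kcal/mol. Next, going from B3LYP-D3(BJ)/def2-SVP to M06-2X/6-311+G(d,p)//B3LYP-D3(BJ)/def2-SVP, in electronic energy in the gas phase, raises the barrier, counted from the separated molecules, by 2.6 kcal/mol. Then going from B3LYP-D3(BJ)/def2-SVP to PBE0-D3(BJ)/def2-TZVP//B3LYP-D3(BJ)/def2-SVP, in electronic energy in the gas phase, raises the barrier, counted from the separated molecules, by 1.4 kcal/mol.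

Continuum solvent is the remaining change. At B3LYP-D3(BJ)/def2-SVP, in electronic energy, a conductor-like polarizable continuum model of acetonitrile in place of the gas phase raises the barrier, counted from the separated molecules, by 1.8 kcal/mol. With a second model of that solvent, at B3LYP-D3(BJ)/def2-SVP, in electronic energy, the SMD (solvation model based on density) continuum model of acetonitrile in place of the gas phase raises the barrier, counted from the separated molecules, by 2.8 kcal/mol. The remaining case swaps the solvent: at B3LYP-D3(BJ)/def2-SVP, in electronic energy, the SMD (solvation model based on density) continuum model of toluene in place of the gas phase raises the barrier, counted from the separated molecules, by 2.8 kcal/mol.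

Where does the step lead? The path shows a -92.0 kcal/mol reaction energy between the minima at the two ends of the path, in electronic energy at B3LYP-D3(BJ)/def2-SVP in the gas phase. The same path has a -96.2 kcal/mol reaction energy between the minima at the two ends of the path, in electronic energy at ωB97M-V/def2-TZVP//B3LYP-D3(BJ)/def2-SVP in the gas phase.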